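Which bonds are made and broken in `CC[C:5]([O:2][CH2:8][CH:7]=[CH2:3])=[S:6]>>CC[C:5](=[O:2])[S:6][CH2:3][CH:7]=[CH2:8]`, and what does the barrier of this step say for a next step of its class?

S6-C3 has to be made and O2-C8 has to be broken. As drawn, from left to right, this step is a concerted [3,3] rearrangement of an O-allylic thiono compound to the S-allylic thiolo compound. The reactant is an open chain. C5 bears an ethyl group, a double bond to S6 and a single bond to O2. O2 carries the allylic chain through its methylene carbon C8; C7 is the middle carbon of that chain, with one hydrogen, and the terminal methylene carbon C3 is double-bonded to C7. The atoms S6, C5, O2, C8, C7 and C3 stand in one line of bonds, with S6 and C3 at its two ends. In the same step, S6-C5 drops to a single bond, C5-O2 rises to a double bond, C7-C3 drops to a single bond and C8-C7 rises to a double bond. The product bears the allylic chain on S6 through C3, and C8 is its new terminal methylene carbon.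

The geometries come from B3LYP-D3(BJ)/def2-SVP; the barriers, electronic energies in the gas phase, count from the reactant at its lowest located minimum. This step's barrier is 30.3 kcal/mol at B3LYP-D3(BJ)/def2-SVP and 35.1 kcal/mol at ωB97M-V/def2-TZVP: it moves by +4.8 kcal/mol. For that change the class's median is +5.1 kcal/mol over 201 steps computed alike; eight of ten lie between +4.1 kcal/mol and +5.8 kcal/mol; this step lies inside that span. For a next step computed alike expect the barrier at ωB97M-V/def2-TZVP within 1.0 kcal/mol of its barrier at B3LYP-D3(BJ)/def2-SVP plus the class's median: the sum lay that near in eight of ten or more of the steps counted. Taken as it is, this step's barrier at B3LYP-D3(BJ)/def2-SVP misses the one at ωB97M-V/def2-TZVP by 4.8 kcal/mol; with the median added the sum reads 35.4 kcal/mol and misses by 0.3 kcal/mol: within the allowance. This step is itself among the 201 steps counted.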